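The bonds to be made and broken are those between the labelled atoms of `[N-:4]=[N+:1]=[O:5].COC(=O)C[C:2]#[CH:3]>>COC(=O)C[c:2]1[o:5][n:1][n:4][cH:3]1`. The step drawn here, read from left to right, is a 1,3-dipolar cycloaddition of nitrous oxide to an alkyne. On the left stands nitrous oxide, `[N-:4]=[N+:1]=[O:5]`, a chain of three atoms with N1 in the centre, N4 at one end and O5 at the other; N1 carries a formal positive charge and N4 a formal negative one. Its partner, `COC(=O)C[C:2]#[CH:3]`, is a terminal alkyne: C3 carries a hydrogen, and C2 carries a methylene group bonded to the carbonyl carbon of a methyl ester. On the right stands one molecule, `COC(=O)C[c:2]1[o:5][n:1][n:4][cH:3]1`, built on a ring of five atoms in the order O5, N1, N4, C3, C2. O5-C2 is a new bond and puts the oxygen end of the chain on the carbon with the methylene group; N4-C3 is a new bond and puts the nitrogen end on the carbon with the hydrogen. No pair of atoms bonded on the left is parted on the right. C2-C3, a triple bond on the left, stands as a ring bond on the right, and O5-N1 drops to a single bond. The formal charges on N1 and N4 are gone. Each reaction energy is taken between the separate, relaxed molecules of the two sides; electronic energies in the gas phase are used throughout; the geometries come from B3LYP-D3(BJ)/def2-SVP and stay the same at both levels. This step's reaction energy reads -47.6 kcal/mol at B3LYP-D3(BJ)/def2-SVP and -41.8 kcal/mol at B3LYP-D3(BJ)/def2-TZVP, a shift of +5.8 kcal/mol. Among the 119 steps counted for this class, the same change of level shifts the reaction energy by +5.8 kcal/mol in the median, by +5.3 kcal/mol to +6.3 kcal/mol in eight of ten; this step is among those counted and lies inside that span. On a further step of the class, the reaction energy at B3LYP-D3(BJ)/def2-TZVP is estimated as the one at B3LYP-D3(BJ)/def2-SVP plus 5.8 kcal/mol; 0.5 kcal/mol is the margin, that span's farthest reach from its median; it is the shift's spread that the margin measures: how near either level comes to the true value is another matter. On this step -47.6 kcal/mol plus 5.8 kcal/mol gives -41.8 kcal/mol, which is the value computed at B3LYP-D3(BJ)/def2-TZVP to the tenth; the rule aside, 5.8 kcal/mol separates the value at B3LYP-D3(BJ)/def2-SVP from the value at B3LYP-D3(BJ)/def2-TZVP.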